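`Cc1cc(C)[nH:3][cH:7]1`

Three atoms make up the ring in which everything happens at the saddle point: N3, C7 and H7. What has to be known about them? The drawn structures answer that much. In the reactant `Cc1cc(C)[nH:3][cH:7]1` the hydrogen H7 stands on the ring carbon C7, and C7 is the direct neighbour of the ring nitrogen N3, which already bears one hydrogen of its own. In the product `CC1=CC(C)=[C-:7][NH2+:3]1` the former H7 stands on N3. The nitrogen now carries two hydrogens and a formal positive charge, and C7, left with no hydrogen, carries a formal negative charge. So the bond C7-H7 breaks and the bond N3-H7 forms, in the same step, and the hydrogen passes from one atom to the atom next door. The two methyl groups and the remaining ring carbons keep their partners throughout.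

A barrier for this shift is always a barrier by some method, and the sceptic asks at once where the structures came from. The saddle point and the minima on both sides of it were optimised at B3LYP-D3(BJ)/def2-SVP in the gas phase; the other methods were applied to those structures as they stood. A convention is needed before any energy is named: unless something else is named, an energy here is an electronic energy at B3LYP-D3(BJ)/def2-SVP in the gas phase, and a barrier is counted from the minimum at the reactant end of the path.

How high is the climb from the reactant minimum to the three-membered ring, and how does the answer depend on the method asked? For the hydrogen shift the calculation finds that, with the saddle point and the minima on both sides kept as optimised at B3LYP-D3(BJ)/def2-SVP, the barrier in electronic energy above the minimum at the reactant end of the path in the gas phase comes to 91.8 kcal/mol at B3LYP/def2-SVP, 89.2 kcal/mol at M06-2X/def2-TZVP, 88.2 kcal/mol at ωB97M-V/def2-TZVP and 91.5 kcal/mol at B3LYP-D3(BJ)/def2-SVP.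

What does the product cost against the reactant? That is a separate question, and it gets its own answers, taken in the same order. With the dispersion term left off, the calculation gives a reaction energy of 81.0 kcal/mol in electronic energy between the minima at the two ends of the path at B3LYP/def2-SVP//B3LYP-D3(BJ)/def2-SVP in the gas phase. The next functional, with its own basis set, gives a reaction energy of 77.1 kcal/mol in electronic energy between the minima at the two ends of the path at M06-2X/def2-TZVP//B3LYP-D3(BJ)/def2-SVP in the gas phase. The third gives a reaction energy of 75.6 kcal/mol in electronic energy between the minima at the two ends of the path at ωB97M-V/def2-TZVP//B3LYP-D3(BJ)/def2-SVP in the gas phase. The method of the optimisation itself gives a reaction energy of 80.5 kcal/mol in electronic energy between the minima at the two ends of the path at B3LYP-D3(BJ)/def2-SVP in the gas phase.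

Now back to the barrier. By how much does each method move it away from the value of the optimisation's own method, and in which direction? According to the calculation, going from B3LYP-D3(BJ)/def2-SVP to B3LYP/def2-SVP//B3LYP-D3(BJ)/def2-SVP, in electronic energy in the gas phase, moves the barrier, counted from the minimum at the reactant end of the path, by 0.3 kcal/mol, which counts as about the same. For the second method, going from B3LYP-D3(BJ)/def2-SVP to M06-2X/def2-TZVP//B3LYP-D3(BJ)/def2-SVP, in electronic energy in the gas phase, lowers the barrier, counted from the minimum at the reactant end of the path, by 2.3 kcal/mol. For the third, going from B3LYP-D3(BJ)/def2-SVP to ωB97M-V/def2-TZVP//B3LYP-D3(BJ)/def2-SVP, in electronic energy in the gas phase, lowers the barrier, counted from the minimum at the reactant end of the path, by 3.3 kcal/mol.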